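Exam question: follow the step drawn below along its path, from the reactant end to the product end, and state how high its barrier is.

The answer starts from the structures: `CC(=O)N(C)c1ccc(/[N:6]=[C:1](\C)[N:5]=[N+:7]=[N-:2])cc1>>CC(=O)N(C)c1ccc(-[n:6]2[c:1](C)[n:5][n:7][n:2]2)cc1`. N6 carries a benzene ring, and at the position opposite N6 that ring holds an amide nitrogen bearing a methyl group and an acetyl group. N6 is double-bonded to C1, which carries a methyl group of its own and is also joined to N5. N5 is the inner atom of the azide chain: it is bonded to N7, which bears a formal positive charge, and N7 is bonded to the terminal atom N2, which bears a formal negative charge.

The step drawn here, read from left to right, is an azide-tetrazole ring closure.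

The product as drawn has a five-membered ring made of four nitrogen atoms and one carbon atom. Going round that ring, N6 is bonded to C1, C1 to N5, N5 to N7, N7 to N2, and N2 back to N6. N6 keeps the benzene ring and C1 keeps its methyl group, and the drawn product carries neither of the two formal charges. N6-N2 is the new bond, and no bond breaks. C1-N5, N6-C1, N5-N7 and N7-N2 are present on both sides, with their orders redrawn.

Three things are open: where the saddle point lies, how the path is divided and how high the climb is. What follows is electronic energy at B3LYP-D3(BJ)/def2-SVP in the gas phase wherever nothing else is named, with each barrier counted from the minimum at the reactant end of the path. In the same way, bond orders are Wiberg bond orders in the IAO basis.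

Where does the transition state lie? The transition state lies at 34% of the stretch of the path in which the bonds change. Judged by how far the bond changes have come, the transition state is early.

In how many stages does the path run? The path runs in one stage.

The atoms to watch are N6 and N2, the two ends of the new bond. On the computed path, 34% into the stretch of the path in which the bonds change, the electronic energy at B3LYP-D3(BJ)/def2-SVP in the gas phase stands at 14.4 kcal/mol above the minimum at the reactant end of the path; N6-N2 is 2.15 Å long (bond order 0.33).

How high is the barrier? In the calculation, the step has a 14.4 kcal/mol barrier in electronic energy above the minimum at the reactant end of the path at B3LYP-D3(BJ)/def2-SVP in the gas phase; beside it stands a 15.1 kcal/mol barrier in electronic energy above the minimum at the reactant end of the path at ωB97M-V/def2-TZVP//B3LYP-D3(BJ)/def2-SVP in the gas phase.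

At what point of the stretch does the new bond N6-N2 stand midway through its change? N6-N2 reaches half of its change at 59% of the stretch of the path in which the bonds change.

Return to N6 and N2 once more: 95% into the stretch of the path in which the bonds change, the electronic energy at B3LYP-D3(BJ)/def2-SVP in the gas phase stands at 3.9 kcal/mol below the minimum at the reactant end of the path; N6-N2 is 1.46 Å long (bond order 1.08).

At 95% of that stretch the path is not yet at its end: the energy there lies 7.1 kcal/mol above the minimum at the product end of the path. The whole step has a reaction energy of -11.0 kcal/mol in electronic energy between the minima at the two ends of the path at B3LYP-D3(BJ)/def2-SVP in the gas phase.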